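Let us begin with the bonds that have to be made and broken, and for that we put the step on the board: `CCC(=O)[N-:2][N+:7](C)=[CH2:5].CC(=O)O[CH:8]=[CH2:9]>>CCC(=O)[N:2]1[N:7](C)[CH2:5][CH2:9][C@H:8]1OC(C)=O`. C5-C9 forms and N2-C8 forms. C5-N7 drops to a single bond, and C9-C8 drops to a single bond. As drawn, from left to right, this step is a 1,3-dipolar cycloaddition of an azomethine imine to an alkene. In the azomethine imine `[CH2:5]=[N+:7](C)[N-:2]C(=O)CC`, N2 carries the acyl group and a formal negative charge, while N7 carries the methyl group and a formal positive charge. The alkene `[CH2:9]=[CH:8]OC(C)=O` has the acetoxy group on C8, and C9 is its methylene end. The product `CCC(=O)N1[C@H](OC(C)=O)CCN1C` holds a five-membered ring. The saddle point we want has the exo shape.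

Now, what do we mean when we say the barrier of this step? How high is it, counted from where, and does the number stay put when we change the method on fixed geometries? Let us take these one at a time, and fix our terms. Here the level is ωB97M-V/def2-TZVP//B3LYP-D3(BJ)/def2-SVP in the gas phase, energies are told in electronic energy and a barrier is measured from the separated molecules, save where something else is named.

For this saddle point the step has a barrier of 10.8 kcal/mol at ωB97M-V/def2-TZVP//B3LYP-D3(BJ)/def2-SVP in the gas phase, in electronic energy, above the separated molecules. That is one zero. We can also start the count at the complex that the two molecules form when they meet, a minimum at the reactant end of the path. Counted from there, the step has a barrier of 11.6 kcal/mol at ωB97M-V/def2-TZVP//B3LYP-D3(BJ)/def2-SVP in the gas phase, in electronic energy, above the complex of the two partners. How far apart do the two zeros lie at the level of the geometries? Counted from the complex of the two partners the barrier in electronic energy at B3LYP-D3(BJ)/def2-SVP in the gas phase is 3.5 kcal/mol higher than counted from the separated molecules. One caution: in a basis of this size each partner borrows the other's basis functions once the two are close, which lowers the complex and the transition state by a few kcal/mol against the separated molecules (basis-set superposition).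

Now we hold the saddle point and the minima still and change only the method. Put side by side, the barrier in electronic energy above the separated molecules in the gas phase, always with the saddle point and the minima on both sides as optimised at B3LYP-D3(BJ)/def2-SVP, comes to 4.2 kcal/mol at B3LYP-D3(BJ)/def2-SVP, 14.7 kcal/mol at B3LYP/6-31G(d), 4.7 kcal/mol at B3LYP-D3(BJ)/6-31G(d), 8.9 kcal/mol at M06-2X/6-311+G(d,p) and 10.8 kcal/mol at ωB97M-V/def2-TZVP. Let us take the comparisons one by one, each against the level of the geometries. Going from B3LYP-D3(BJ)/def2-SVP to B3LYP/6-31G(d)//B3LYP-D3(BJ)/def2-SVP, in electronic energy in the gas phase, raises the barrier, counted from the separated molecules, by 10.5 kcal/mol. In a second comparison, going from B3LYP-D3(BJ)/def2-SVP to B3LYP-D3(BJ)/6-31G(d)//B3LYP-D3(BJ)/def2-SVP, in electronic energy in the gas phase, moves the barrier, counted from the separated molecules, by 0.5 kcal/mol: the two values count as about the same. In a third, going from B3LYP-D3(BJ)/def2-SVP to M06-2X/6-311+G(d,p)//B3LYP-D3(BJ)/def2-SVP, in electronic energy in the gas phase, raises the barrier, counted from the separated molecules, by 4.7 kcal/mol.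

Where does the step lead? The calculation gives a -40.1 kcal/mol reaction energy at B3LYP-D3(BJ)/def2-SVP in the gas phase, in electronic energy, between the minima at the two ends of the path. The same path ends with a -44.3 kcal/mol reaction energy at ωB97M-V/def2-TZVP//B3LYP-D3(BJ)/def2-SVP in the gas phase, in electronic energy, between the minima at the two ends of the path.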